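Look at the drawing with me and start from the groups on and next to the reacting atoms: `C1C[C:1](=[O+:9][O-:3])C1.Fc1cccc(C[SH:7])c1>>Fc1cccc(C[S:7][C:1]2([O:9][OH:3])CCC2)c1`. As drawn, from left to right, this step is an addition of the S-H bond of a single thiol molecule across a carbonyl oxide, computed in the gas phase.

What do you find on the left side? Two separate molecules. One of them, `[O-:3][O+:9]=[C:1]1CCC1`, is built on a four-membered carbon ring. Its reacting carbon, C1, has two ring methylene groups as neighbours and a double bond to O9. O9 carries the formal plus charge and is joined to the terminal oxygen O3, which carries the formal minus charge. The other molecule, `Fc1cccc(C[SH:7])c1`, is a thiol. Its sulfur, S7, holds H7 and a methylene group, and that methylene stands on a benzene ring. Where is the fluorine? On the same ring, meta to the methylene group.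

And the right side? You find one neutral molecule, `[OH:3][O:9][C:1]1([S:7]Cc2cccc(F)c2)CCC1`. Which bonds are new? C1-S7 forms and joins the two molecules, and O3-H7 forms at the terminal oxygen. Which bond is gone? The S7-H7 bond breaks, and H7 passes from S7 to O3. C1-O9 drops to a single bond. What surrounds C1 in the product? Count four neighbours: S7, O9 and the two ring methylene carbons. S7 stands between C1 and the benzylic methylene group, as the sulfur of a sulfide. O9 and O3 with H7 make up a hydroperoxide group on C1, and neither oxygen carries a formal charge in the product.

The comparison is of electronic energies in the gas phase; each reaction energy is taken between the separate, relaxed molecules of the two sides; the geometries come from B3LYP-D3(BJ)/def2-SVP and stay the same at both levels. For this step the calculation gives a reaction energy of -41.0 kcal/mol at B3LYP/def2-SVP and of -50.4 kcal/mol at B3LYP-D3(BJ)/def2-SVP, a shift of -9.4 kcal/mol. Among the 92 steps counted for this class, the shift has a median of -8.5 kcal/mol, eight of ten from -9.9 kcal/mol to -7.4 kcal/mol; this step, one of those counted, lies inside that span. For a further step in this class, the reaction energy at B3LYP-D3(BJ)/def2-SVP is estimated as the one at B3LYP/def2-SVP less 8.5 kcal/mol, usually to within 1.4 kcal/mol (how far that span reaches from its median); the margin is on the shift between the two levels alone, not on how accurate either level is. This step by the rule: -41.0 kcal/mol less 8.5 kcal/mol comes to -49.5 kcal/mol, where B3LYP-D3(BJ)/def2-SVP gives -50.4 kcal/mol, 0.9 kcal/mol away, inside the margin; if the 8.5 kcal/mol is left out, the gap comes to 9.4 kcal/mol.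

How often such an estimate holds was counted on some computed cases of the class; for further cases it may hold less often.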